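Start with what the forecaster could see, and what was hidden from it. It had the drawn structures, the list of bonds that change, and the level and medium that would be used. It had no number from the calculation. You are in the same position for a moment, so look at the reactant `[H]/N=[CH:1]/[N:4](N)[CH:7]=O`. C1 carries H1 and is bonded to N4, and N4 carries the formyl carbon C7. In the products `[CH2:7]=O` and `N=[C:1]=[N:4]N`, the former H1 sits on C7. So C7-H1 forms, C1-H1 breaks and N4-C7 breaks, and the reacting atoms H1, C1, N4 and C7 close a ring of four atoms at the transition state.

What did the forecaster make of that ring? The forecaster reasoned that a hydrogen crossing inside four centres would have poor orbital overlap, and that the barrier should therefore be a high one. The forecaster judged that giving up an amide-like bond and a bond from carbon to hydrogen should cost energy overall, so it expected a late transition state. From that lateness it expected N4-C7 to be strongly stretched at the saddle point. For C1-H1 it expected a stretch that would leave H1 somewhat beyond the midpoint of its journey to C7.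

Now the optimised geometry. Where does C1-H1 begin? The reactant has C1-H1 measuring 1.10 Å at the reactant end of the path, and the saddle point has C1-H1 measuring 1.73 Å at the transition state. The forecast of 1.33 Å for C1-H1 came out 0.40 Å too short. You can set the new bond beside it: C7-H1 at the transition state, 1.29 Å, is shorter than C1-H1, 1.73 Å.

And the bond to nitrogen? Its starting value is N4-C7 measuring 1.38 Å at the reactant end of the path, and in the saddle-point structure you find N4-C7 measuring 1.58 Å at the transition state. On this distance, the forecast of 1.90 Å for N4-C7 came out 0.32 Å too long.

How far have the bonds come in terms of bond order? A convention is needed for that: charges are IAO charges and bond orders are Wiberg bond orders in the IAO basis, at B3LYP-D3(BJ)/def2-SVP. In the hydrogen transfer, C1-H1 has covered 77% of the way to its product bond order at the transition state, and C7-H1 has covered 67% of the way to its product bond order. For the remaining bond, N4-C7 has covered 39% of the way to its product bond order. Averaging is done for you: the three forming and breaking bonds have made 61% of their change in bond order on average. As to where the saddle point lies on the path, the blind forecast that the transition state would be late holds: the saddle point is late.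

Which motion carries the molecule over the top? The vibrational analysis shows a single imaginary frequency of 833i cm-1, and in it C1-H1 makes up 70% of the stretching of the three forming and breaking bonds in the imaginary mode.

That leaves the height of the climb. One more convention: unless something else is named, an energy here is an electronic energy at M06-2X/def2-TZVP on geometries from B3LYP-D3(BJ)/def2-SVP in the gas phase, and a barrier is counted from the minimum at the reactant end of the path. The energy difference across the path is a reaction energy in electronic energy between the minima at the two ends of the path at M06-2X/def2-TZVP//B3LYP-D3(BJ)/def2-SVP in the gas phase that comes to 38.6 kcal/mol. How high is the saddle point itself? In the calculation, keeping the structures of the saddle point and of the minima on both sides as B3LYP-D3(BJ)/def2-SVP gave them, the barrier in electronic energy above the minimum at the reactant end of the path in the gas phase is 80.0 kcal/mol at B3LYP-D3(BJ)/def2-SVP, 84.7 kcal/mol at ωB97M-V/def2-TZVP and 85.8 kcal/mol at M06-2X/def2-TZVP. Set against that, the blind forecast of 58.0 kcal/mol for the barrier in electronic energy above the minimum at the reactant end of the path at M06-2X/def2-TZVP//B3LYP-D3(BJ)/def2-SVP in the gas phase came out 27.8 kcal/mol too low.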